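The diazo compound `Clc1ccc([CH:3]=[N+:7]=[N-:4])cc1` has one substituent on its carbon end: C3 carries a chlorophenyl ring and one hydrogen. C3 is bonded to N7, and N7 is bonded to the terminal N4. As drawn, N7 bears the formal positive charge and N4 the formal negative charge. The alkyne `COC(=O)C[C:1]#[CH:8]` has two different ends. C8 is the terminal carbon and carries one hydrogen. C1 is the internal carbon and carries a methylene group, and that methylene group leads on to the methyl ester group. The ester group therefore stands one carbon away from the triple bond.

Joining the two ends of the diazo unit to the two ends of the alkyne closes a five-membered ring, and there are two ways of doing so. Two bonds form on each path. On the path named substituted carbon at nitrogen, drawn as `Clc1ccc([CH:3]=[N+:7]=[N-:4])cc1.COC(=O)C[C:1]#[CH:8]>>COC(=O)C[C:1]1=[CH:8][C@@H:3](c2ccc(Cl)cc2)[N:7]=[N:4]1`, the new bonds are C3-C8 and N4-C1. The carbon that bears the methylene group ends up bonded to nitrogen, and C8 lies between C3 and C1 in the ring. On the path named substituted carbon at carbon, with the product `COC(=O)C[C:1]1=[CH:8][N:4]=[N:7][C@H:3]1c1ccc(Cl)cc1`, the new bonds are C3-C1 and N4-C8. There C3 and C1 are ring neighbours, and the chlorophenyl ring and the methylene group stand on adjacent ring atoms. The rest of the drawn change is shared. C3-N7 drops to a single bond, and the triple bond of the alkyne becomes the ring double bond.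

The forecaster reasoned that C3 would be the nucleophilic end of the dipole and N4 the less nucleophilic end. It reasoned that the terminal carbon C8 would be the more accessible alkyne carbon and slightly the more electrophilic one. The orbital match should then pair C3 with C8 and N4 with C1. The forecaster argued that an aryl group next to the ester-bearing methylene would twist out of conjugation with the developing pi system. It reasoned that the approach of C3 to the internal carbon C1 would be the costly one. The forecaster expected that the substituted carbon at nitrogen path would have the lower barrier.

The level is ωB97M-V/def2-TZVP//B3LYP-D3(BJ)/def2-SVP in the gas phase, the energies are given in electronic energy and a barrier is counted from the separated molecules, unless something else is named. As to the two barriers, the blind forecast that the substituted carbon at nitrogen path would have the lower barrier does not hold: the barrier in electronic energy above the separated molecules at ωB97M-V/def2-TZVP//B3LYP-D3(BJ)/def2-SVP in the gas phase on the substituted carbon at nitrogen path, 13.7 kcal/mol, and that on the substituted carbon at carbon path, 13.6 kcal/mol, are about the same. In the computed energies, the barrier in electronic energy above the separated molecules at ωB97M-V/def2-TZVP//B3LYP-D3(BJ)/def2-SVP in the gas phase of the substituted carbon at carbon path and that of the substituted carbon at nitrogen path lie 0.1 kcal/mol apart, which counts as about the same. The substituted carbon at carbon path and the substituted carbon at nitrogen path lie too close to name a winner.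

Each path runs through a transition state in which the reacting atoms form a ring of five atoms. The two forming bonds can be read directly at each saddle point. In the calculation, one saddle point shows 2.21 Å for C3-C8 and 2.29 Å for N4-C1 at the transition state of the substituted carbon at nitrogen path, and the other shows 2.27 Å for C3-C1 and 2.25 Å for N4-C8 at the transition state of the substituted carbon at carbon path.

How far have these bonds come at the two saddle points? Here the bond orders are of Wiberg's kind, in the IAO basis, at B3LYP-D3(BJ)/def2-SVP. The mean share of their change in bond order that the two forming bonds have made at the transition state of the substituted carbon at nitrogen path, 28%, and that at the transition state of the substituted carbon at carbon path, 27%, are about the same. The transition state is early in both paths.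

A second measure sets the two forming bonds of a path against each other. The synchronicity at the transition state of the substituted carbon at nitrogen path, 0.88, is smaller than that at the transition state of the substituted carbon at carbon path, 0.95. Bond by bond, C3-C1 and N4-C8 are about equally far along at the transition state of the substituted carbon at carbon path.

The two paths end in isomeric ring products. For these products in the calculation, the reaction energy in electronic energy between the separate, relaxed molecules of the two sides at ωB97M-V/def2-TZVP//B3LYP-D3(BJ)/def2-SVP in the gas phase on the substituted carbon at nitrogen path, -55.9 kcal/mol, and that on the substituted carbon at carbon path, -56.5 kcal/mol, are about the same.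

One more pair of barriers comes from the geometry's own method: the barrier in electronic energy above the separated molecules at B3LYP-D3(BJ)/def2-SVP in the gas phase on the substituted carbon at carbon path, 8.6 kcal/mol, is lower than that on the substituted carbon at nitrogen path, 9.8 kcal/mol.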